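`C[C:6](C)([S@+:3]([CH2-:2])[c:5]1ccc([N+](=O)[O-])cc1)[CH3:1]`

As drawn, S3 carries a formal positive charge and three carbon groups. C2 is a methylene with a formal negative charge directly on the sulfur. C5 belongs to an aryl ring with a nitro group para to the sulfur. C6 is the quaternary carbon of a tert-butyl group, and one of its methyl carbons, C1, holds H1. The reaction is `C[C:6](C)([S@+:3]([CH2-:2])[c:5]1ccc([N+](=O)[O-])cc1)[CH3:1]>>O=[N+]([O-])c1cc[c:5]([S:3][CH3:2])cc1.C[C:6](C)=[CH2:1]`.

As drawn, from left to right, this step is an alpha',beta elimination of a free sulfonium ylide over five centres, the ylide carbon taking the beta hydrogen, giving an alkene and a sulfide.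

In the drawing, H1-C2 forms, H1-C1 and C6-S3 break, and C1-C6 rises to a double bond.

The forecaster reasoned that C2 would act as an internal base toward H1. It expected the hydrogen to cross a short distance at little entropy cost. The forecaster thought that the bond from S3 to the tertiary carbon C6 would be weak. For the overall change, the forecaster judged that an ylide with separated charges would lie above two closed-shell neutral molecules. It expected a strong new carbon-hydrogen bond at C2 to replace one at C1 that it mistakenly took to be weak, though that is an ordinary, strong methyl carbon-hydrogen bond.

For the figures that follow, unless something else is named, barriers are counted from the reactant at its lowest located minimum and given in electronic energy, in the gas phase, at ωB97M-V/def2-TZVP//B3LYP-D3(BJ)/def2-SVP. On that footing, the calculation arrives at a barrier that comes to 20.0 kcal/mol above the reactant at its lowest located minimum, in electronic energy at ωB97M-V/def2-TZVP//B3LYP-D3(BJ)/def2-SVP in the gas phase. The blind forecast of 19.0 kcal/mol for the barrier in electronic energy above the reactant at its lowest located minimum at ωB97M-V/def2-TZVP//B3LYP-D3(BJ)/def2-SVP in the gas phase came out 1.0 kcal/mol too low, which counts as a hit.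

The same saddle point can be quoted in other kinds of energy. Zero-point energy comes first, as a barrier that comes to 17.8 kcal/mol above the reactant at its lowest located minimum, in electronic energy with zero-point energy at ωB97M-V/def2-TZVP//B3LYP-D3(BJ)/def2-SVP in the gas phase. Enthalpy comes next, as a barrier that comes to 17.5 kcal/mol above the reactant at its lowest located minimum, in enthalpy at ωB97M-V/def2-TZVP//B3LYP-D3(BJ)/def2-SVP in the gas phase. Then stands a barrier that comes to 17.8 kcal/mol above the reactant at its lowest located minimum, in free energy (harmonic, 1 atm) at ωB97M-V/def2-TZVP//B3LYP-D3(BJ)/def2-SVP in the gas phase.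

The treatment of low modes after Grimme gives each vibration an entropy between that of a harmonic oscillator and that of a free rotor, closer to the rotor the softer the vibration, while zero-point energy and enthalpy stay harmonic. This treatment yields a barrier that comes to 17.9 kcal/mol above the reactant at its lowest located minimum, in free energy (low modes after Grimme, 1 M) at ωB97M-V/def2-TZVP//B3LYP-D3(BJ)/def2-SVP in the gas phase.

Other levels can be set beside this one on unchanged structures. With the saddle point and the minima on both sides kept as optimised at B3LYP-D3(BJ)/def2-SVP, the barrier in electronic energy above the reactant at its lowest located minimum in the gas phase comes to 8.9 kcal/mol at B3LYP-D3(BJ)/def2-SVP, 18.7 kcal/mol at M06-2X/def2-TZVP, 11.0 kcal/mol at PBE0-D3(BJ)/def2-SVP, 18.3 kcal/mol at ωB97X-D/def2-TZVP and 20.0 kcal/mol at ωB97M-V/def2-TZVP.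

Solvent enters last. Going from the gas phase to the SMD (solvation model based on density) continuum model of acetonitrile at B3LYP-D3(BJ)/def2-SVP, in electronic energy, raises the barrier, counted from the reactant at its lowest located minimum, by 1.1 kcal/mol. For the other medium, going from the gas phase to the SMD (solvation model based on density) continuum model of toluene at B3LYP-D3(BJ)/def2-SVP, in electronic energy, moves the barrier, counted from the reactant at its lowest located minimum, by 0.3 kcal/mol: the two values count as about the same.

The path ends with a -37.1 kcal/mol reaction energy between the minima at the two ends of the path, in electronic energy at ωB97M-V/def2-TZVP//B3LYP-D3(BJ)/def2-SVP in the gas phase. The separated species show a -31.4 kcal/mol reaction energy between the separate, relaxed molecules of the two sides, in electronic energy at ωB97M-V/def2-TZVP//B3LYP-D3(BJ)/def2-SVP in the gas phase. The blind forecast of -36.0 kcal/mol for the reaction energy in electronic energy between the separate, relaxed molecules of the two sides at ωB97M-V/def2-TZVP//B3LYP-D3(BJ)/def2-SVP in the gas phase came out 4.6 kcal/mol too low.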